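Student: For `COC(=O)[C:1]([C:3](C)=[CH2:9])=[CH2:4].FC(F)(F)[CH:6]=[O:8]>>COC(=O)[C:1]1=[C:3](C)[CH2:9][O:8][C@@H:6](C(F)(F)F)[CH2:4]1`, how high is the barrier, and how far does that number differ from one level of theory to another?

Tutor: Start with the bonds that have to be made: C4-C6 and C9-O8. Two new bonds form, and no bond is broken outright. In the diene, C4 and C9 are the two methylene ends, C1 carries the ester group and C3 carries the methyl group. In the other molecule, C6 is the carbonyl carbon bearing the trifluoromethyl group, and O8 is its oxygen. Now read the changes around the chain. C6-O8 drops to a single bond. C4-C1 drops to a single bond, and so does C3-C9. C1-C3 rises to a double bond. The product holds a six-membered ring made of C1, C3, C9, O8, C6 and C4.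

The step drawn here, read from left to right, is a hetero-Diels-Alder reaction of a diene with a heterodienophile.

Now to the calculation. The saddle point of this step and the minima on both sides were optimised at B3LYP-D3(BJ)/def2-SVP. At that saddle point the reacting atoms form a ring of six atoms, and the shape is exo, with the trifluoromethyl group as the reference group. Three other levels enter as single points on those geometries. What does each of them do to the barrier? And what barrier does each one give?

What follows is electronic energy at B3LYP-D3(BJ)/def2-SVP in the gas phase, with each barrier counted from the separated molecules, wherever nothing else is named.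

Take the shifts in turn. The first of the three levels changes the functional and keeps the basis set. With B3LYP-D3(BJ)/def2-SVP as the reference, PBE0-D3(BJ)/def2-SVP//B3LYP-D3(BJ)/def2-SVP gives a barrier, counted from the separated molecules, that is 1.3 kcal/mol lower, in electronic energy in the gas phase. The second keeps that functional and changes the basis set. With B3LYP-D3(BJ)/def2-SVP as the reference, PBE0-D3(BJ)/def2-TZVP//B3LYP-D3(BJ)/def2-SVP gives a barrier, counted from the separated molecules, that is 2.0 kcal/mol higher, in electronic energy in the gas phase. The third brings another functional on that same basis set. With B3LYP-D3(BJ)/def2-SVP as the reference, ωB97X-D/def2-TZVP//B3LYP-D3(BJ)/def2-SVP gives a barrier, counted from the separated molecules, that is 8.2 kcal/mol higher, in electronic energy in the gas phase.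

With the shifts in hand, we can turn to the barriers themselves, starting from the level of the geometries and keeping the same order. The barrier in electronic energy above the separated molecules in the gas phase, always with the saddle point and the minima on both sides as optimised at B3LYP-D3(BJ)/def2-SVP, comes to 10.2 kcal/mol at B3LYP-D3(BJ)/def2-SVP, 8.9 kcal/mol at PBE0-D3(BJ)/def2-SVP, 12.2 kcal/mol at PBE0-D3(BJ)/def2-TZVP and 18.4 kcal/mol at ωB97X-D/def2-TZVP.

The reaction energies come in that order too, and each compares the relaxed molecules on the two sides of the arrow. The calculation starts with a reaction energy of -41.6 kcal/mol between the separate, relaxed molecules of the two sides, in electronic energy at B3LYP-D3(BJ)/def2-SVP in the gas phase. Next comes a reaction energy of -50.6 kcal/mol between the separate, relaxed molecules of the two sides, in electronic energy at PBE0-D3(BJ)/def2-SVP//B3LYP-D3(BJ)/def2-SVP in the gas phase. The third entry is a reaction energy of -44.3 kcal/mol between the separate, relaxed molecules of the two sides, in electronic energy at PBE0-D3(BJ)/def2-TZVP//B3LYP-D3(BJ)/def2-SVP in the gas phase. Closing the series stands a reaction energy of -39.9 kcal/mol between the separate, relaxed molecules of the two sides, in electronic energy at ωB97X-D/def2-TZVP//B3LYP-D3(BJ)/def2-SVP in the gas phase.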